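Start with what sits on the reacting carbons. In `C1CC12[CH:2]=[CH:6][CH:5]=[CH:7]2` the four carbons C2, C6, C5 and C7 make up the diene part of a five-membered ring, and the fifth ring carbon, joined to both C2 and C7, is shared with a cyclopropane ring. In `O=C[CH:4]=[CH2:1]` the alkene C1-C4 carries an aldehyde group on C4, while C1 is a plain methylene end. Going to `O=C[C@@H:4]1[C@H:7]2C3(CC3)[C@H:2]([CH:6]=[CH:5]2)[CH2:1]1`, C2-C1 forms and C7-C4 forms. C2-C6, C5-C7 and C1-C4 each drop to a single bond. C6-C5 rises to a double bond. The reacting atoms form a ring of six atoms at the transition state, which is endo, with the enal s-cis.

The forecaster reasoned that the aldehyde group pulls electron density away from C1 and makes the alkene a willing partner for the diene. It thought that the ring keeps the diene locked in its reactive shape with the ends close. The small spiro ring was expected to make the diene somewhat more reactive. The forecaster argued that two pi bonds are traded for two sigma bonds, so the product should lie well below the reactants.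

For the energies one convention is needed: what follows is electronic energy at ωB97M-V/def2-TZVP on geometries from B3LYP-D3(BJ)/def2-SVP in the gas phase wherever nothing else is named, with each barrier counted from the separated molecules. For this saddle point the calculation gives a barrier of 13.7 kcal/mol in electronic energy above the separated molecules at ωB97M-V/def2-TZVP//B3LYP-D3(BJ)/def2-SVP in the gas phase. The blind forecast of 14.5 kcal/mol for the barrier in electronic energy above the separated molecules at ωB97M-V/def2-TZVP//B3LYP-D3(BJ)/def2-SVP in the gas phase was 0.8 kcal/mol too high, which counts as a hit. On the energy of the product side, the blind forecast of -27.0 kcal/mol for the reaction energy in electronic energy between the separate, relaxed molecules of the two sides at ωB97M-V/def2-TZVP//B3LYP-D3(BJ)/def2-SVP in the gas phase was 1.4 kcal/mol too low, which counts as a hit.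

Now the same saddle point in other kinds of energy. Going from electronic energy to electronic energy with zero-point energy at B3LYP-D3(BJ)/def2-SVP in the gas phase raises the barrier, counted from the separated molecules, by 1.8 kcal/mol. With thermal terms, going from electronic energy to enthalpy at B3LYP-D3(BJ)/def2-SVP in the gas phase moves the barrier, counted from the separated molecules, by 0.9 kcal/mol, which counts as about the same. The free energy comes next: going from electronic energy to free energy (harmonic, 1 atm) at B3LYP-D3(BJ)/def2-SVP in the gas phase raises the barrier, counted from the separated molecules, by 14.4 kcal/mol. A gentler handling of the soft vibrations leads to a barrier of 28.4 kcal/mol in free energy (low modes after Grimme, 1 atm) above the separated molecules at ωB97M-V/def2-TZVP//B3LYP-D3(BJ)/def2-SVP in the gas phase. The standard state of a free energy for dissolved species is a fixed concentration of one mole per litre for each species, in place of a fixed gas pressure. On that footing the result is a barrier of 26.5 kcal/mol in free energy (low modes after Grimme, 1 M) above the separated molecules at ωB97M-V/def2-TZVP//B3LYP-D3(BJ)/def2-SVP in the gas phase.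

Last, the method is changed while the geometries stay: with the saddle point and the minima on both sides kept as optimised at B3LYP-D3(BJ)/def2-SVP, the barrier in electronic energy above the separated molecules in the gas phase comes to 7.6 kcal/mol at B3LYP-D3(BJ)/def2-SVP, 11.7 kcal/mol at B3LYP-D3(BJ)/def2-TZVP, 13.4 kcal/mol at M06-2X/def2-TZVP, 14.8 kcal/mol at ωB97X-D/def2-TZVP and 13.7 kcal/mol at ωB97M-V/def2-TZVP.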